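`COC(OC)[S@:3](C)=O.C[C:1](=[O:7])[O:6][OH:2]`

The sulfur S3 carries three groups: a methyl group, an oxo group and a carbon bearing two methoxy groups. Its partner is a peracid. There, C1 carries a methyl group and the carbonyl oxygen O7, and its other oxygen, O6, is joined to O2, which holds the hydrogen H2. The whole change as drawn is `COC(OC)[S@:3](C)=O.C[C:1](=[O:7])[O:6][OH:2]>>COC(OC)[S@:3](C)(=O)=[O:2].C[C:1]([OH:7])=[O:6]`.

The step drawn here, read from left to right, is an oxidation of a sulfoxide to a sulfone by a peracid.

Setting the two sides against each other, S3-O2 forms and O2-O6 breaks. O2-H2 breaks and H2-O7 forms. C1-O7 drops to a single bond and O6-C1 rises to a double bond, so the acid leaves with its hydrogen on O7.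

The forecaster reasoned that a sulfur already carrying an oxo group would be a much poorer nucleophile than a plain sulfide. The two methoxy groups on the next carbon should weaken it a little further. The methyl group was expected to give no help. The barrier was expected to stand above that of a sulfide with the same reagent. The forecaster argued that a weak oxygen-oxygen single bond would be traded for a very strong sulfur-oxygen bond. The carbonyl shift within the acid should cost next to nothing, and the whole step should run strongly downhill.

Barriers are counted from the separated molecules; unless something else is named they are given in electronic energy, in the gas phase, at ωB97M-V/def2-TZVP//B3LYP-D3(BJ)/def2-SVP. For this saddle point, the calculation gives a barrier in electronic energy above the separated molecules at ωB97M-V/def2-TZVP//B3LYP-D3(BJ)/def2-SVP in the gas phase that comes to 20.2 kcal/mol. The blind forecast of 19.0 kcal/mol for the barrier in electronic energy above the separated molecules at ωB97M-V/def2-TZVP//B3LYP-D3(BJ)/def2-SVP in the gas phase came out 1.2 kcal/mol too low, which counts as a hit.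

Zero-point energy is the vibrational energy that a molecule keeps even at absolute zero. Including it brings a barrier in electronic energy with zero-point energy above the separated molecules at ωB97M-V/def2-TZVP//B3LYP-D3(BJ)/def2-SVP in the gas phase that comes to 20.0 kcal/mol. For enthalpy, going from electronic energy to enthalpy at B3LYP-D3(BJ)/def2-SVP in the gas phase moves the barrier, counted from the separated molecules, by 0.0 kcal/mol, which counts as about the same.

Free energy is the next stop, and the harmonic treatment yields a barrier in free energy (harmonic, 1 atm) above the separated molecules at ωB97M-V/def2-TZVP//B3LYP-D3(BJ)/def2-SVP in the gas phase that comes to 30.5 kcal/mol. Handling the low modes separately yields a barrier in free energy (low modes after Grimme, 1 atm) above the separated molecules at ωB97M-V/def2-TZVP//B3LYP-D3(BJ)/def2-SVP in the gas phase that comes to 32.3 kcal/mol. The standard state is the last choice on the list. The harmonic treatment with that choice shows a barrier in free energy (harmonic, 1 M) above the separated molecules at ωB97M-V/def2-TZVP//B3LYP-D3(BJ)/def2-SVP in the gas phase that comes to 28.6 kcal/mol. The low-mode treatment with the same choice ends at a barrier in free energy (low modes after Grimme, 1 M) above the separated molecules at ωB97M-V/def2-TZVP//B3LYP-D3(BJ)/def2-SVP in the gas phase that comes to 30.4 kcal/mol.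

Now for where the step leads. The separated products show a reaction energy of -68.5 kcal/mol in electronic energy between the separate, relaxed molecules of the two sides at ωB97M-V/def2-TZVP//B3LYP-D3(BJ)/def2-SVP in the gas phase. The blind forecast of -63.0 kcal/mol for the reaction energy in electronic energy between the separate, relaxed molecules of the two sides at ωB97M-V/def2-TZVP//B3LYP-D3(BJ)/def2-SVP in the gas phase came out 5.5 kcal/mol too high. The path itself has a reaction energy of -76.0 kcal/mol in electronic energy between the minima at the two ends of the path at ωB97M-V/def2-TZVP//B3LYP-D3(BJ)/def2-SVP in the gas phase. The geometry method gives a reaction energy of -63.5 kcal/mol in electronic energy between the minima at the two ends of the path at B3LYP-D3(BJ)/def2-SVP in the gas phase.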